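`[F:8][C:4][F:5].CC(C)(c1ccc(Br)cc1)[C:7]#[CH:3]>>CC(C)(c1ccc(Br)cc1)[C:7]1=[CH:3][C@:4]1([F:8])[F:5]`

`[F:8][C:4][F:5].CC(C)(c1cccc(F)c1)[C:7]#[CH:3]>>CC(C)(c1cccc(F)c1)[C:7]1=[CH:3][C@@:4]1([F:8])[F:5]`

The two reactions drawn here belong to one class: read from left to right, each is an addition of a singlet carbene to an alkyne (a cyclopropene forms).

The 4-bromophenyl member and the 3-fluorophenyl member share the carbene and the reacting part of the alkyne. The carbene is difluorocarbene: its carbon, C4, bears the two fluorine atoms F5 and F8 and no other substituent. The alkyne is terminal: C3 carries a hydrogen atom, and C7 carries a quaternary carbon with two methyl groups and a substituted phenyl ring. In both members two new bonds form, C4-C3 and C4-C7, each from the carbene carbon, and no bond breaks as drawn. C3-C7 is a triple bond in the alkyne and a double bond in the product. The one group that differs is the aryl ring on the quaternary carbon. In the 4-bromophenyl member this ring has a bromine atom para to the ring carbon attached to the quaternary carbon; in the 3-fluorophenyl member it has a fluorine atom meta to that ring carbon. Neither halogen stands on a reacting atom or on an atom next to one: the quaternary carbon lies between C7 and the ring, and the halogen sits further off, on the ring. Each product is a cyclopropene whose three-membered ring consists of C3, C4 and C7, with F5 and F8 on C4, the hydrogen atom on C3, and the quaternary carbon with its aryl ring on C7.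

Either member's barrier starts from the separated molecules; every barrier below is an electronic energy in the gas phase; at 1.0 kcal/mol or less a gap counts as too close to call; the geometries come from B3LYP-D3(BJ)/def2-SVP for both levels.

The 4-bromophenyl member's barrier stands at 9.0 kcal/mol and the 3-fluorophenyl member's at 10.1 kcal/mol at B3LYP/def2-SVP: the 4-bromophenyl member has the lower barrier, by 1.1 kcal/mol.

For the 4-bromophenyl member the barrier at B3LYP-D3(BJ)/def2-SVP is 4.2 kcal/mol, for the 3-fluorophenyl member it is 5.7 kcal/mol; the gap is 1.5 kcal/mol, and the lower barrier is the 4-bromophenyl member's.

The 4-bromophenyl member's barrier moves by -4.8 kcal/mol from B3LYP/def2-SVP to B3LYP-D3(BJ)/def2-SVP, the 3-fluorophenyl member's by -4.4 kcal/mol: the gap (the 3-fluorophenyl member's barrier less the 4-bromophenyl member's) goes from +1.1 kcal/mol to +1.5 kcal/mol and so moves by 0.4 kcal/mol.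

Over 44 counted pairs, made of 32 reactions of this class, a barrier's move has a median size of 4.4 kcal/mol, a gap's move one of 0.5 kcal/mol, and eight of ten gaps move by no more than 0.8 kcal/mol; where the gap is called at B3LYP/def2-SVP, in 12 pairs, the order holds at B3LYP-D3(BJ)/def2-SVP in 10, turns in none and is too close to call in 2; the count takes in this pair too.

Should a further pair of this class come up, carry the gap over from B3LYP/def2-SVP to B3LYP-D3(BJ)/def2-SVP unchanged and allow 0.8 kcal/mol, which covers eight cases of ten; a barrier by itself moves by 4.4 kcal/mol in the median, at least twice as far as a gap (0.5 kcal/mol); these numbers leave aside how near either level comes to the truth.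

Worked on this pair: a move of 0.4 kcal/mol, within the allowance of 0.8 kcal/mol; and the order stands: the lower barrier is the 4-bromophenyl member's at B3LYP/def2-SVP and at B3LYP-D3(BJ)/def2-SVP.

How often such an estimate holds was counted on some computed cases of the class; for further cases it may hold less often.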